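What the forecaster could see was the pair of drawn structures, `[NH2:4][CH:1]1C[C:8](=O)[NH:3]1` and `[H]/[N:3]=[CH:1]/C[C:8]([NH2:4])=O`, the bonds that change between them, and the kind of calculation that was to be asked. What it could not see was any energy, any length or any bond order from that calculation. The structures themselves say a good deal. The reactant is a ring of four atoms in which the carbonyl carbon C8 is bonded to the ring nitrogen N3, and N3 in turn to C1. C1 also carries the amino nitrogen N4 outside the ring. In the product the ring is open, N4 sits on C8 as part of a primary amide, and N3 is doubly bonded to C1. Written with its labels, the step is `O=[C:8]1C[CH:1]([NH2:4])[NH:3]1>>[H]/[N:3]=[CH:1]/C[C:8](=O)[NH2:4]`. C8-N4 forms, C8-N3 breaks, N4-C1 breaks, and C1-N3 rises to a double bond.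

The forecaster reasoned that the amino group would swing across to the carbonyl carbon while the ring amide bond opens. It pictured the lone pair on the ring nitrogen pushing toward C1 as the amino group departs. The forecaster argued that several bonds changing at once would be costly, and it thought that N4 would have to reach C8 while still attached to C1. Against that cost, the forecaster expected help from the ring nitrogen's lone pair and from the opening of the small ring. The barrier it expected was weighed from these two sides. For the geometry, the forecaster expected both breaking bonds to be stretched at the saddle point and still partly in place. It thought that C8-N3 would be the less stretched of the two, and that N4-C1 would be the longer one. The forecaster judged bond making and bond breaking to be balanced, and on this ground it expected a transition state in the middle of the path.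

The geometry comes before the energy. In the optimised reactant the ring amide bond appears as C8-N3 measuring 1.37 Å at the reactant end of the path, and at the saddle point the same pair of atoms shows C8-N3 measuring 2.15 Å at the transition state. On this distance, the forecast of 1.85 Å for C8-N3 is 0.30 Å shorter than the calculated value. The bond from the amino nitrogen to C1 starts out as N4-C1 measuring 1.45 Å at the reactant end of the path, and the saddle point has N4-C1 measuring 1.62 Å at the transition state. The forecast of 2.05 Å for N4-C1 is 0.43 Å longer than the calculated value. The new bond is found as C8-N4 measuring 1.73 Å, on its way to C8-N4 measuring 1.35 Å at the product end of the path. The reacting atoms form a ring of four atoms at this point, and the path runs in one stage.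

Lengths alone do not say how much of each bond is left. A convention is needed for that question: by bond order is meant the Wiberg bond order in the IAO basis, by charge the IAO charge, at B3LYP-D3(BJ)/def2-SVP. For the ring amide bond, C8-N3 stands at 71% of its change in bond order at the transition state, while for the bond to the amino group, N4-C1 stands at 28% of its change in bond order. For the forming bond, C8-N4 stands at 48% of its change in bond order. The bond that becomes the imine shows a C1-N3 bond order of 1.24. Across the set, the three forming and breaking bonds have made 49% of their change in bond order on average. Regarding the place of the saddle point on the path, the blind forecast that the transition state would be central holds: this is a central transition state.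

There remains the height of the saddle point. Throughout what follows, energies are given in electronic energy at ωB97M-V/def2-TZVP//B3LYP-D3(BJ)/def2-SVP in the gas phase, unless something else is named, and a barrier is counted from the minimum at the reactant end of the path. The two minima are separated by a reaction energy of -10.7 kcal/mol in electronic energy between the minima at the two ends of the path at ωB97M-V/def2-TZVP//B3LYP-D3(BJ)/def2-SVP in the gas phase. For the climb the calculation finds a 67.4 kcal/mol barrier in electronic energy above the minimum at the reactant end of the path at ωB97M-V/def2-TZVP//B3LYP-D3(BJ)/def2-SVP in the gas phase. Set beside this number, the blind forecast of 38.0 kcal/mol for the barrier in electronic energy above the minimum at the reactant end of the path at ωB97M-V/def2-TZVP//B3LYP-D3(BJ)/def2-SVP in the gas phase lies 29.4 kcal/mol under the calculated value.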